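`Clc1ccc[c:6]([S@@+:7]([CH2-:8])[CH2:4][CH3:9])c1`

S7 bears a formal positive charge and three carbon groups: a chlorophenyl ring through C6, with the chlorine meta to that carbon; the methylene carbon C8, which bears a formal negative charge; and an ethyl group through C4. C4 is a methylene carbon joined to S7 and C9, and C9 is the methyl end of the ethyl group, with H9 among its three hydrogens. Drawn with its labels, the reaction is `Clc1ccc[c:6]([S@@+:7]([CH2-:8])[CH2:4][CH3:9])c1>>Clc1ccc[c:6]([S:7][CH3:8])c1.[CH2:4]=[CH2:9]`.

As drawn, from left to right, this step is an alpha',beta elimination of a free sulfonium ylide over five centres, the ylide carbon taking the beta hydrogen, giving an alkene and a sulfide.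

Which bonds change, and between which atoms? H9-C9 breaks and H9-C8 forms, which passes the hydrogen from the methyl end of the ethyl group to the negatively charged carbon. C4-S7 breaks, and C4-C9 rises to a double bond.

What is new in the products? The sulfide `[CH3:8][S:7][c:6]1cccc(Cl)c1` has a new methyl group at S7, made of C8 with the former H9 as its third hydrogen, and S7 and C8 now bear no formal charge. C4 and C9 are the two carbons of ethene, `C=C`.

Geometries from B3LYP-D3(BJ)/def2-SVP; on them electronic energies in the gas phase, barriers from the reactant at its lowest located minimum. At B3LYP/def2-SVP this step's barrier is 12.1 kcal/mol, at B3LYP-D3(BJ)/def2-SVP 12.3 kcal/mol: a move by +0.2 kcal/mol. The median move among 62 steps of its class computed alike is +0.2 kcal/mol; eight of ten moves range from -0.9 kcal/mol to +0.8 kcal/mol: this step lies inside that span. The class's median move is small, +0.2 kcal/mol, so it is the allowance that counts; the B3LYP-D3(BJ)/def2-SVP barrier of a next step computed alike is estimated from its B3LYP/def2-SVP barrier by adding the class's median, and 1.1 kcal/mol is the allowance: eight of ten or more of the steps counted came within the allowance. Left as it stands, this step's 12.1 kcal/mol at B3LYP/def2-SVP lies 0.2 kcal/mol from its barrier at B3LYP-D3(BJ)/def2-SVP; the sum comes to 12.3 kcal/mol with the median, 0.0 kcal/mol away: within the allowance. None of the 62 steps counted is this step. This step's barrier is better taken from ωB97M-V/def2-TZVP, which on the same geometries gives 20.7 kcal/mol.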